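Which bonds form and break in this step? Look at the drawing: `[Pd:3]<-1([Br:5])(<-[CH:1](=[CH2:2]1)C(OC)=O)(<-[C:6]1N(C=CN1c1c(cccc1C)C)c1c(cccc1C)C)[c:4]1cc2c(cn[nH]2)c(NCC(NC2CCOCC2)=O)c1>>[Pd:3]<-1<-2([C@H:1](C(OC)=O)[CH2:2][c:4]13cc(c1c([nH]nc1)[cH]23)NCC(NC1CCOCC1)=O)(<-[C:6]1N(C=CN1c1c(cccc1C)C)c1c(cccc1C)C)[Br:5]`. As drawn, C4-C2 forms, Pd3-C2 breaks and Pd3-C4 loosens. The step is the shift of an aryl carbon from palladium to a bound alkene. An arrow marks a ligand atom that lends electrons to the metal, and arrows from neighbouring carbons stand together for one side-on hold. The coordinates and energies were produced by OrbMol v2, which is a neural network potential. What sits on the metal? At the start Pd3 carries a dixylyl imidazolylidene carbene and bromide. You also find the aryl carbon C4, in the benzene ring of an indazole that carries an amino side chain running through an amide to an oxane ring, and the alkene C1-C2, where C1 bears a methyl ester. On Pd3, C4 lies opposite Br5 at the start and C1 opposite C6 at the end; rearranged forms were not computed. At the start the alkene already lies in the plane of the other ligands, and the cost of turning it from an upright form is not counted. At the end the ring that moved is held side-on by Pd3, through C4 and a neighbouring carbon, drawn as two arrows.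

The forecaster had the drawing, the kind of step, the method and a note on the starting form, but no number. The forecaster pictured the alkene as weakly held, with the carbene pulling hard from the opposite site on the metal, and judged that electrons flowing back from palladium into the electron-poor alkene only partly made up for this. A loose, already polarised alkene seemed to need little distortion, and the aryl carbon, which the forecaster mistakenly took to be enriched by the amino and fused azole donors (the amino group and the azole NH are both meta to it, so their donation favours its neighbours), looked ready to attack the terminal carbon, the electrophilic end of the acrylate. Neutral bromide complexes tend to insert slowly and the ortho-substituted carbene added crowding, yet the forecaster reasoned that the xylyl rings also gained relief as insertion went on. The forecaster judged that trading a pi bond and a palladium-aryl bond for a sigma bond and a palladium-alkyl bond was clearly downhill. The side-on contact in the product seemed to add some stabilisation, though the forecaster still saw a strained, low-coordinate species. The saddle point was pictured as an early one, with the new bond still somewhat stretched and the palladium-aryl bond only a little extended.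

How far has the new bond come? C4-C2 moves from 2.66 Å in the first minimum to 1.97 Å in the transition structure and to 1.51 Å in the second minimum. The forecast of 2.05 Å for C4-C2 at the saddle was 0.08 Å too long. And the bond from the metal to the ring? In the first minimum Pd3-C4 is 2.02 Å, at the saddle point 2.11 Å. On Pd3-C4 in the transition state the forecaster named 2.08 Å, which is 0.03 Å too short. At the saddle point Pd3-C2 is 2.30 Å; it is 2.37 Å in the first minimum and 2.79 Å in the second minimum. In the first minimum C1-C2 is 1.35 Å, at the saddle point 1.42 Å, in the second minimum 1.52 Å. The angle C4-Pd3-C1 is 107° in the first minimum and 88° in the transition state. OrbMol v2 aims to copy ωB97M-V/def2-TZVPD; a small network trained at that level on similar steps corrected the electronic energies. In the first minimum Pd3-Br5 is 2.55 Å, at the transition state 2.48 Å, in the second minimum 2.46 Å. Gas-phase electronic energy is meant, counted from the starting minimum. What does the climb cost you? The calculation yields a 10.4 kcal/mol barrier. One starting conformer stands behind the barrier. On the barrier the forecaster gave 15.0 kcal/mol, which is 4.6 kcal/mol too high. And the descent? The step ends 15.7 kcal/mol below its start, and that leaves 26.1 kcal/mol for the reverse step. The guess of -14.0 kcal/mol for end minus start turned out 1.7 kcal/mol too high.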